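Look at what hangs on the reacting carbons in `C1COC(/[C:1](=[CH:3]\COC[CH:6]=[CH2:7])[CH:8]=[CH2:4])O1>>C1COC([C:1]2=[CH:8][CH2:4][CH2:7][C@@H:6]3COC[C@H:3]32)O1`. C1 carries a five-membered ring with two oxygens, attached through the carbon that sits between those oxygens. C1 also carries a vinyl group, with C8 as its inner carbon and C4 as its open end. C3, double-bonded to C1, carries a chain of a methylene, an ether oxygen and a second methylene. That chain ends at C6, which is double-bonded to the end carbon C7. Nothing but hydrogen sits on C4 and C7 beyond their double-bond partners.

Two bonds form, C3-C6 and C4-C7. C1-C8 rises to a double bond, while C3-C1, C8-C4 and C6-C7 each drop to a single bond. The product has a six-membered carbon ring fused to a five-membered ring that holds the ether oxygen, and the ring with two oxygens stays on C1.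

The step drawn here, read from left to right, is an intramolecular Diels-Alder reaction.

The saddle point and the minima on both sides were optimised at B3LYP-D3(BJ)/def2-SVP in the gas phase. In the calculation, the ring fusion at the saddle point is trans. How high is the barrier to this step, and how far does that number differ at B3LYP-D3(BJ)/6-31G(d) and at B3LYP/6-31G(d)? What energy does the whole step carry at each of these levels?

Barriers are counted from the reactant at its lowest located minimum; unless something else is named they are given in electronic energy, in the gas phase, at B3LYP-D3(BJ)/def2-SVP.

Start with a change of basis set. Going from B3LYP-D3(BJ)/def2-SVP to B3LYP-D3(BJ)/6-31G(d)//B3LYP-D3(BJ)/def2-SVP, in electronic energy in the gas phase, moves the barrier, counted from the reactant at its lowest located minimum, by 0.5 kcal/mol, which counts as about the same. The remaining level changes the functional as well as the basis set. Going from B3LYP-D3(BJ)/def2-SVP to B3LYP/6-31G(d)//B3LYP-D3(BJ)/def2-SVP, in electronic energy in the gas phase, raises the barrier, counted from the reactant at its lowest located minimum, by 3.0 kcal/mol.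

Now the barriers themselves. The step has a barrier of 20.8 kcal/mol in electronic energy above the reactant at its lowest located minimum at B3LYP-D3(BJ)/def2-SVP in the gas phase. Next in line stands a barrier of 20.3 kcal/mol in electronic energy above the reactant at its lowest located minimum at B3LYP-D3(BJ)/6-31G(d)//B3LYP-D3(BJ)/def2-SVP in the gas phase. The third level gives a barrier of 23.8 kcal/mol in electronic energy above the reactant at its lowest located minimum at B3LYP/6-31G(d)//B3LYP-D3(BJ)/def2-SVP in the gas phase.

Now the whole step, from reactant to product. The calculation arrives at a -38.1 kcal/mol reaction energy in electronic energy between the separate, relaxed molecules of the two sides at B3LYP-D3(BJ)/def2-SVP in the gas phase. Next in line stands a -38.4 kcal/mol reaction energy in electronic energy between the separate, relaxed molecules of the two sides at B3LYP-D3(BJ)/6-31G(d)//B3LYP-D3(BJ)/def2-SVP in the gas phase. The third level gives a -36.7 kcal/mol reaction energy in electronic energy between the separate, relaxed molecules of the two sides at B3LYP/6-31G(d)//B3LYP-D3(BJ)/def2-SVP in the gas phase.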